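What actually happens to this sulfur compound as it breaks in two, bond by bond?

Let us start at the reactant end of the path, with the molecule exactly as drawn, `C[S@@](=O)SCc1ccccc1F`, and write the whole change beside it: `C[S@@:8](=[O:7])[S:4][CH2:9]c1ccccc1F>>C[S:8][OH:7].Fc1ccccc1[CH:9]=[S:4]`. The right side holds two molecules, `CSO` and `Fc1ccccc1C=S`.

Take the left side atom by atom. S8 carries a methyl group, is drawn double to O7, and is joined by a single bond to S4. S4 is joined to C9. C9 carries the fluorinated benzene ring and two hydrogens, and H9 is the one of these that moves. Now the right side. The former H9 stands on O7, S8 keeps its methyl group and O7, and S4 stands on C9 alone. Compare the two sides and you can write down the changes: H9-O7 forms, H9-C9 breaks and S4-S8 breaks. C9-S4 rises to a double bond, and S8-O7 drops to a single bond. H9, O7, S8, S4 and C9 are the reacting atoms, and at the transition state they form a ring of five atoms.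

As drawn, from left to right, this step is a syn elimination of a thiosulfinate over five centres, giving a thiocarbonyl compound and a sulfenic acid.

The path itself takes a calculation, so we turn to one. For all that comes, the level is B3LYP-D3(BJ)/def2-SVP in the gas phase and the energies are given in electronic energy, unless something else is named; a barrier is counted from the minimum at the reactant end of the path. By bond order is meant the Wiberg bond order in the IAO basis, by charge the IAO charge.

Now watch H9 with its two partners C9 and O7, and keep an eye on S4-S8 as well. 25% into the stretch of the path in which the bonds change, the electronic energy at B3LYP-D3(BJ)/def2-SVP in the gas phase stands at 6.7 kcal/mol above the minimum at the reactant end of the path; H9-O7 is 1.64 Å long (bond order 0.13), H9-C9 is 1.13 Å long (0.78), S4-S8 is 2.48 Å long (0.61).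

Where on this stretch does the transition state lie? The transition state comes at 46% of the stretch of the path in which the bonds change.

How high is that saddle point? The climb to it comes out as a 13.1 kcal/mol barrier in electronic energy above the minimum at the reactant end of the path at B3LYP-D3(BJ)/def2-SVP in the gas phase. Right beside it stands a 24.7 kcal/mol barrier in electronic energy above the minimum at the reactant end of the path at ωB97M-V/def2-TZVP//B3LYP-D3(BJ)/def2-SVP in the gas phase.

Do H9-C9 and H9-O7 change together, or one after the other? Along the path H9-C9 and H9-O7 change together.

And how do those two stand against each other at the saddle point? At the transition state, H9-C9 and H9-O7 are about equally far along.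

How far have the three drawn bonds come there, on average? The three forming and breaking bonds have made 51% of their change in bond order at the transition state, on average: by that measure (under 40% early, over 60% late) it is central; where it lies on the way, in per cent of the stretch, is another measure. Along the path the bonds change in one stage.

Now go on along the stretch and look again at H9-O7, H9-C9 and S4-S8. 97% into the stretch of the path in which the bonds change, the electronic energy at B3LYP-D3(BJ)/def2-SVP in the gas phase stands at 4.1 kcal/mol above the minimum at the reactant end of the path; H9-O7 is 0.99 Å long (bond order 0.79), H9-C9 is 1.95 Å long (0.07), S4-S8 is 2.83 Å long (0.17). For the step as a whole, the calculation finds a reaction energy of 3.0 kcal/mol in electronic energy between the minima at the two ends of the path at B3LYP-D3(BJ)/def2-SVP in the gas phase. Oxidised sulfur needs a larger basis than def2-SVP. This step's reaction energy is better taken from ωB97M-V/def2-TZVP, which on the same geometries gives +15.0 kcal/mol.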